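What does this step do to its atoms, and how far does its barrier depend on the way it is calculated?

Start with the groups on the reacting atoms in `CC(=O)[N-:8][N+:1](C)=[CH2:2].COB(OC)[C:5]#[CH:4]>>COB(OC)[C:5]1=[CH:4][CH2:2][N:1](C)[N:8]1C(C)=O`. As drawn, from left to right, this step is a 1,3-dipolar cycloaddition of an azomethine imine to an alkyne. In `[CH2:2]=[N+:1](C)[N-:8]C(C)=O`, C2 is a methylene end, joined by a double bond to N1. N1 carries a methyl group and a positive formal charge, and its remaining neighbour is N8, which carries an acetyl group and a negative formal charge. In `[CH:4]#[C:5]B(OC)OC`, C4 and C5 are joined by a triple bond. C4 is the terminal carbon with one hydrogen, and C5 carries the dimethoxyboryl group. Two bonds form: C2-C4 joins the methylene end to the terminal carbon, and N8-C5 joins the acetyl-bearing nitrogen to the boron-bearing carbon. C2-N1 drops to a single bond, and C4-C5 drops to a double bond. The product `COB(OC)[C:5]1=[CH:4][CH2:2][N:1](C)[N:8]1C(C)=O` has a new five-membered ring with no formal charges; C5 now bears N8 beside its boryl group, and C2 is a ring methylene group bound to N1 and C4.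

Counted from the separated molecules: electronic energies, gas phase, geometries from B3LYP-D3(BJ)/def2-SVP throughout. -0.4 kcal/mol: by so much this step's barrier moves from M06-2X/def2-TZVP, 9.9 kcal/mol, to ωB97M-V/def2-TZVP, 9.5 kcal/mol. The median move among 392 steps of its class computed alike is -1.1 kcal/mol; eight of ten of those steps lie between -1.6 kcal/mol and -0.5 kcal/mol: this step lies over the upper end of that span. The barrier at ωB97M-V/def2-TZVP of a next step computed alike is estimated by its barrier at M06-2X/def2-TZVP with the class's median added, give or take 0.6 kcal/mol: the sum lay that near in eight of ten or more of the steps counted. Left as it stands, this step's 9.9 kcal/mol at M06-2X/def2-TZVP lies 0.4 kcal/mol from its barrier at ωB97M-V/def2-TZVP; the sum with the median is 8.8 kcal/mol, 0.7 kcal/mol the distance left: outside the allowance; for this one step adding the median widens the miss. This step belongs to the 392 steps counted.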